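Study notes on this step, starting at the reactant end, where the drawing has two separate molecules. The whole step as drawn: `C=C[C:6]#[N+:7][O-:5].COC(=O)[C:4](OC(C)=O)=[CH2:9]>>C=C[C:6]1=[N:7][O:5][CH2:9][C@@:4]1(OC(C)=O)C(=O)OC`.

Left partner: a three-atom unit C6, N7, O5. C6 is triply bonded to N7, N7 carries the positive charge, O5 sits on N7 and carries the negative charge, and C6 also bears a vinyl group. Right partner: C4 is doubly bonded to the methylene carbon C9, and C4 bears an acetoxy group and a methyl ester group.

The step drawn here, read from left to right, is a 1,3-dipolar cycloaddition of a nitrile oxide to an alkene.

Reading the product side: C6 goes to C4 and O5 goes to C9, so C6-C4 and O5-C9 are the two new bonds. The drawn product has a ring of five atoms: C6, N7, O5, C9, C4. C4-C9 drops to a single bond, and C6-N7 drops to a double bond. C4 keeps both of its groups and becomes a ring atom next to C6, and the vinyl group stays on C6 outside the ring.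

Open points to chase: where does the transition state lie, how high is it, and how far have the two new bonds come there?

Conventions for these notes: energies are given in electronic energy at B3LYP-D3(BJ)/def2-SVP in the gas phase, unless something else is named, and a barrier is counted from the complex of the two partners. Also, bond orders are Wiberg bond orders in the IAO basis and charges are IAO charges.

Start with the two gaps that have to close, C6-C4 and O5-C9. In the calculation, at 26% of the stretch of the path in which the bonds change the electronic energy at B3LYP-D3(BJ)/def2-SVP in the gas phase is 15.1 kcal/mol above the complex of the two partners, with C6-C4 at 2.38 Å (bond order 0.14), O5-C9 at 2.31 Å (0.16).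

Where does the transition state lie? The transition state comes at 40% of the stretch of the path in which the bonds change.

How high does it stand? The saddle point carries a barrier of 17.1 kcal/mol in electronic energy above the complex of the two partners at B3LYP-D3(BJ)/def2-SVP in the gas phase. Beside it stands a barrier of 18.8 kcal/mol in electronic energy above the complex of the two partners at ωB97M-V/def2-TZVP//B3LYP-D3(BJ)/def2-SVP in the gas phase.

Shape note: the reacting atoms form a ring of five atoms at the transition state, and it is s-trans, meaning that the non-reacting carbonyl group on C4 has its oxygen on the side of its bond to C4 away from the double bond C4-C9.

How far have the forming bonds come at that point? The two forming bonds have made 30% of their change in bond order at the transition state, on average: by that measure (under 40% early, over 60% late) it is early; where it lies on the way, in per cent of the stretch, is another measure.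

The path has a single stage.

Now back to C6-C4 and O5-C9, this time on the product side of the saddle point. The computed path has it that at 97% of the stretch of the path in which the bonds change the electronic energy at B3LYP-D3(BJ)/def2-SVP in the gas phase is 20.1 kcal/mol below the complex of the two partners, with C6-C4 at 1.63 Å (bond order 0.89), O5-C9 at 1.58 Å (0.86).

Careful: the point at 97% of that stretch is not the path's end: its energy stands 11.2 kcal/mol above the minimum at the product end of the path. The step has a reaction energy in electronic energy between the minima at the two ends of the path at B3LYP-D3(BJ)/def2-SVP in the gas phase that comes to -31.3 kcal/mol. B3LYP-D3(BJ)/def2-SVP puts this step's reaction energy too high: on the same geometries ωB97M-V/def2-TZVP gives -40.5 kcal/mol.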